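`CC[CH:9]=[N+:3]=[N-:5].CO[C:2]#[CH:8]>>CC[C@@H:9]1[N:3]=[N:5][CH:8]=[C:2]1OC`

`CC[CH:9]=[N+:3]=[N-:5].C[C:2]#[CH:8]>>CC[C@@H:9]1[N:3]=[N:5][CH:8]=[C:2]1C`

The two reactions shown share their class: either one, taken from left to right as drawn, is a 1,3-dipolar cycloaddition of a diazo compound to an alkyne.

The single change between the two reactions is the group on C2: a methoxy group in the methoxy member, a methyl group in the methyl member. In each member the left-hand side consists of two molecules. One is a diazo compound, in which C9 bears an ethyl group and a hydrogen and is bonded to N3, with N5 at the chain end, N3 formally positive and N5 formally negative. The other is a terminal alkyne, with C2 triple-bonded to C8 and a hydrogen on C8. The right-hand side is one neutral molecule with a ring of five atoms: C9, N3, N5, C8 and C2. Two bonds are new there, C9-C2 and N5-C8. No bond is gone: C9-N3 drops to a single bond, and C2-C8 is a double bond on the right-hand side, a triple bond on the left. The changed group sits on C2 on both sides, directly on an atom whose bonds change.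

Reactants and products keep the structures optimised at B3LYP-D3(BJ)/def2-SVP, at whichever level their energy is computed; the four reaction energies are electronic energies, computed for the gas phase; lower means further towards the negative; at 1.0 kcal/mol or less apart, two reaction energies are too close to call; right-hand side less left-hand side, taken between the separate, relaxed molecules of the two sides: that is either member's reaction energy.

At B3LYP-D3(BJ)/def2-SVP the methoxy member shows a reaction energy of -66.6 kcal/mol, the methyl member one of -55.8 kcal/mol, so that the methoxy member lies 10.8 kcal/mol lower.

At B3LYP-D3(BJ)/def2-TZVP, -61.2 kcal/mol is computed as the reaction energy of the methoxy member, -50.7 kcal/mol as that of the methyl member; the two differ by 10.5 kcal/mol, with the methoxy member the lower.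

The methyl member's reaction energy less the methoxy member's equals the energy of an exchange on paper, in which the methyl member's reaction runs forwards and the methoxy member's backwards.

Between B3LYP-D3(BJ)/def2-SVP and B3LYP-D3(BJ)/def2-TZVP the shifts in reaction energy are +5.4 kcal/mol for the methoxy member, +5.1 kcal/mol for the methyl member; with its sign, the difference is +10.8 kcal/mol before and +10.5 kcal/mol after the change, 0.3 kcal/mol apart.

For 566 counted pairs from 491 reactions of the class, the median shift of a reaction energy is 5.3 kcal/mol in size, the median change of a difference 0.6 kcal/mol; eight in ten differences change by 1.2 kcal/mol or less; ranking is possible at B3LYP-D3(BJ)/def2-SVP for 448 pairs: at B3LYP-D3(BJ)/def2-TZVP the ranking comes out the same in 390, opposite in 3, too close to call in 55; the pairs counted for the class include this pair.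

In the case of one more pair from this class, take the difference at B3LYP-D3(BJ)/def2-TZVP to be its value at B3LYP-D3(BJ)/def2-SVP: within 1.2 kcal/mol of that value eight times out of ten; of the 448 ranked pairs the ranking survives in 390; one reaction energy alone shifts by 5.3 kcal/mol in the median, at least double the 0.6 kcal/mol of a difference; the counts compare one setting with the other and give no verdict on either level.

This pair: a change of 0.3 kcal/mol in the difference, within the 1.2 kcal/mol that covers eight pairs in ten; the ranking is the same both times: the methoxy member lies lower at B3LYP-D3(BJ)/def2-SVP and at B3LYP-D3(BJ)/def2-TZVP.

How often such an estimate holds was counted on some computed cases of the class; for further cases it may hold less often.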